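`FC(F)(F)O[C@H:4]1[CH2:1][C:3](c2ccccc2)=[N:7]1>>FC(F)(F)O/[CH:4]=[N:7]/[C:3](c1ccccc1)=[CH2:1]`

`c1ccc([C:3]2=[N:7][C@@H:4](C3CC3)[CH2:1]2)cc1>>c1ccc([C:3](/[N:7]=[CH:4]/C2CC2)=[CH2:1])cc1`

Each of the two reactions drawn here, read from left to right, is a four-electron ring opening of a 1-azetine.

In both the trifluoromethoxy member and the cyclopropyl member, the reactant is a four-membered ring of three carbons and one nitrogen, with one double bond in the ring and a phenyl group on the doubly bonded ring carbon. Going round the ring, the methylene carbon C1 is bonded to C3, C3 is doubly bonded to N7, N7 is bonded to the tetrahedral carbon C4, and C4 closes the ring back to C1. C3 carries the phenyl group; C4 carries one hydrogen and the varied group. One bond breaks, C1-C4, and no new bond forms between atoms that were unconnected. As drawn, C1-C3 rises to a double bond, N7-C4 rises to a double bond, and C3-N7 drops to a single bond. The one group that is changed stands on C4, an atom of the breaking bond: the trifluoromethoxy member has a trifluoromethoxy group, bonded to C4 through its oxygen, and the cyclopropyl member has a cyclopropyl ring, bonded to C4 through one ring carbon. Each product is an open chain: a methylene end C1 double-bonded to C3, which bears the phenyl group, then N7, then C4, double-bonded to N7 and carrying one hydrogen and the varied group.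

A gap is called only where it is larger than 1.0 kcal/mol; the level and the medium stay the same throughout: B3LYP-D3(BJ)/def2-SVP, in the gas phase; no structure is optimised anew for the other kind of energy: geometries and harmonic frequencies are those of B3LYP-D3(BJ)/def2-SVP; for either member a barrier is the height above the reactant at its lowest located minimum; the free energies are for 298.15 K, each molecule taken as an ideal gas at 1 atm.

The trifluoromethoxy member's barrier stands at 27.1 kcal/mol and the cyclopropyl member's at 30.1 kcal/mol in electronic energy: the two lie 3.0 kcal/mol apart, and the trifluoromethoxy member has the lower barrier.

In free energy the barrier is 26.3 kcal/mol for the trifluoromethoxy member and 28.3 kcal/mol for the cyclopropyl member, a gap of 2.0 kcal/mol with the trifluoromethoxy member as the lower.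

From electronic energy to free energy the trifluoromethoxy member's barrier moves by -0.8 kcal/mol and the cyclopropyl member's by -1.8 kcal/mol; the gap between the two, counted as the cyclopropyl member's barrier less the trifluoromethoxy member's, changes from +3.0 kcal/mol to +2.0 kcal/mol, by 1.0 kcal/mol.

With 399 pairs of 336 reactions of this class counted, a single barrier moves by a median of 1.6 kcal/mol, the gap of a pair by a median of 0.3 kcal/mol, signs left aside; eight of ten gaps keep within 0.7 kcal/mol; the order that is called in electronic energy, in 266 pairs, stands in free energy in 251, is turned round in none and is too close to call in 15; the count holds this pair too.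

With a further pair of the class in view, what the gap is in electronic energy serves as the estimate in free energy, and 0.7 kcal/mol is what eight of ten keep within; a barrier by itself moves by 1.6 kcal/mol in the median, at least twice as far as a gap (0.3 kcal/mol); the 0.7 kcal/mol comes from the spread of the gaps' moves and holds nothing of the error of the harmonic treatment.

This pair's own move of the gap, 1.0 kcal/mol, lies beyond the 0.7 kcal/mol of eight in ten; the pair's order holds: the trifluoromethoxy member has the lower barrier in electronic energy and in free energy.

How often such an estimate holds was counted on some computed cases of the class; for further cases it may hold less often.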